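`C[Si](C)(C)C/[CH:4]=[CH:9]\[CH2:6][O:5][CH:2]=[CH2:7]>>C[Si](C)(C)C[C@@H:4]([CH2:7][CH:2]=[O:5])[CH:9]=[CH2:6]`

`N#CC/[CH:4]=[CH:9]\[CH2:6][O:5][CH:2]=[CH2:7]>>N#CC[C@@H:4]([CH2:7][CH:2]=[O:5])[CH:9]=[CH2:6]`

The two reactions shown share their class: either one, taken from left to right as drawn, is a Claisen-type [3,3]-sigmatropic rearrangement of an allyl vinyl or allyl aryl ether, sulfide or amine.

One group separates the two structures: C4 carries a (trimethylsilyl)methyl group in the (trimethylsilyl)methyl member and a cyanomethyl group in the cyanomethyl member. On the left-hand side of each reaction stands an open-chain ether, with O5 joined to the vinyl carbon C2 on one side and to the allyl carbon C6 on the other. C7 is the vinyl end, and the allyl chain runs from C6 through C9 to C4. On the right-hand side stands an aldehyde that also carries a terminal alkene: C2 is the aldehyde carbon, O5 its oxygen, and C6 the alkene end. The changes are the same in both members. C7-C4 is the new bond, and O5-C6 is lost. C2-O5 and C6-C9 each rise to a double bond, while C7-C2 and C9-C4 each drop to a single bond. On the left-hand side the changed group sits directly on C4, an alkene carbon and one end of the new bond. On the right-hand side it sits on that same atom, now a saturated carbon joined to C7, C9 and one hydrogen. In each group a methylene carbon is the point of attachment to C4, and the silicon or the cyano group stands on that methylene.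

The level B3LYP-D3(BJ)/def2-SVP and electronic energy are common to the four reaction energies; reaction energies are ranked with their signs, the more negative being the lower, and not ranked at 1.0 kcal/mol or less apart; for both members the reaction energy is taken between the reactant and the product, each at its lowest located minimum, right-hand side less left-hand side; the same structures, those optimised in the gas phase, are used in both media.

For the reaction energy in the gas phase the calculation returns -11.8 kcal/mol for the (trimethylsilyl)methyl member and -19.4 kcal/mol for the cyanomethyl member, so that the cyanomethyl member lies 7.6 kcal/mol lower.

The reaction energies in a conductor-like polarizable continuum model of acetonitrile are -13.1 kcal/mol (the (trimethylsilyl)methyl member) and -19.9 kcal/mol (the cyanomethyl member): a difference of 6.8 kcal/mol, and the cyanomethyl member lies lower.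

The difference, the cyanomethyl member's reaction energy less the (trimethylsilyl)methyl member's, is itself a reaction energy: that of a formal exchange, the cyanomethyl member's reaction run forwards and the (trimethylsilyl)methyl member's run backwards.

On going from the gas phase to the conductor-like model of acetonitrile the reaction energy of the (trimethylsilyl)methyl member shifts by -1.3 kcal/mol, the one of the cyanomethyl member by -0.5 kcal/mol; the difference between the two changes by 0.8 kcal/mol, from -7.6 kcal/mol to -6.8 kcal/mol.

For this class the count runs over 1,477 pairs, which draw on 1,515 reactions: one reaction energy shifts by 1.1 kcal/mol and a pair's difference by 0.5 kcal/mol (median sizes); in eight pairs out of ten the difference changes by 1.1 kcal/mol at most; a lower member is named in the gas phase in 1,083 pairs; in the conductor-like model of acetonitrile that member stays lower in 952, gives way in none, and the call is too close in 131; this pair was itself counted.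

If a further pair from the class is to be judged, the difference in the gas phase serves as the estimate in the conductor-like model of acetonitrile, to within 1.1 kcal/mol eight times out of ten; of the 1,083 ranked pairs the ranking survives in 952; one reaction energy alone shifts by 1.1 kcal/mol in the median, at least double the 0.5 kcal/mol of a difference; what is measured is the change of medium, not the error of the continuum model.

Held against that rule, this pair's difference changes by 0.8 kcal/mol, within the rule's 1.1 kcal/mol; the cyanomethyl member stays the lower member, in the gas phase and in the conductor-like model of acetonitrile.

How often such an estimate holds was counted on some computed cases of the class; for further cases it may hold less often.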